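Question: for the cycloaddition `CC(=O)[CH:7]=[N+:2]=[N-:8].C/[CH:9]=[CH:5]/[N+](=O)[O-]>>CC(=O)[C@@H:7]1[N:2]=[N:8][C@@H:5]([N+](=O)[O-])[C@@H:9]1C`, what does "the barrier" mean, and which numbers can carry that name?

Answer. Start from the drawn structures. In `CC(=O)[CH:7]=[N+:2]=[N-:8]` the carbon C7 bears an acetyl group and is joined to N2, which carries the formal positive charge; the terminal N8 carries the negative one. In `C/[CH:9]=[CH:5]/[N+](=O)[O-]` the carbon C9 bears a methyl group and C5 bears the nitro group. C7-C9 forms and N8-C5 forms, so a five-membered ring closes in `CC(=O)[C@@H:7]1[N:2]=[N:8][C@@H:5]([N+](=O)[O-])[C@@H:9]1C`. In the same step C7-N2 drops to a single bond and C9-C5 drops to a single bond.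

One saddle point lies between the two sides. How high is it, in which kind of energy, and counted from where?

A convention comes before any value: what follows is electronic energy at ωB97M-V/def2-TZVP on geometries from B3LYP-D3(BJ)/def2-SVP in the gas phase wherever nothing else is named, with each barrier counted from the separated molecules. In that convention the calculation gives a 15.4 kcal/mol barrier in electronic energy above the separated molecules at ωB97M-V/def2-TZVP//B3LYP-D3(BJ)/def2-SVP in the gas phase.

Now the kind of energy is varied. With vibrations included, the climb becomes a 16.8 kcal/mol barrier in electronic energy with zero-point energy above the separated molecules at ωB97M-V/def2-TZVP//B3LYP-D3(BJ)/def2-SVP in the gas phase. The enthalpy of activation is the difference in heat content between the transition state and the chosen starting point, thermal terms included. For this step it comes out as a 16.2 kcal/mol barrier in enthalpy above the separated molecules at ωB97M-V/def2-TZVP//B3LYP-D3(BJ)/def2-SVP in the gas phase. The next kind is the free energy, computed as a 30.0 kcal/mol barrier in free energy (harmonic, 1 atm) above the separated molecules at ωB97M-V/def2-TZVP//B3LYP-D3(BJ)/def2-SVP in the gas phase. Treating the low modes differently leads to a 30.6 kcal/mol barrier in free energy (low modes after Grimme, 1 atm) above the separated molecules at ωB97M-V/def2-TZVP//B3LYP-D3(BJ)/def2-SVP in the gas phase. Changing the standard state as well leaves a 28.7 kcal/mol barrier in free energy (low modes after Grimme, 1 M) above the separated molecules at ωB97M-V/def2-TZVP//B3LYP-D3(BJ)/def2-SVP in the gas phase.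

What remains is the starting point of the count. The two partners form a complex ahead of the saddle point, and this complex is a zero of its own. Counted from there, the same saddle point stands at a 22.4 kcal/mol barrier in electronic energy above the complex of the two partners at ωB97M-V/def2-TZVP//B3LYP-D3(BJ)/def2-SVP in the gas phase. The free energy counted in the same way is a 24.6 kcal/mol barrier in free energy (low modes after Grimme, 1 M) above the complex of the two partners at ωB97M-V/def2-TZVP//B3LYP-D3(BJ)/def2-SVP in the gas phase. How far apart do the two zeros lie on the geometry level itself? There, counted from the complex of the two partners the barrier in electronic energy at B3LYP-D3(BJ)/def2-SVP in the gas phase is 9.1 kcal/mol higher than counted from the separated molecules. The depth of the complex is no sharp number here: in a double-zeta basis close partners borrow each other's basis functions, and that lowers both the complex and the transition state by a few kcal/mol against the separated molecules.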